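On or next to the reacting atoms of `[CH:5]#[N+:3][CH2-:4].CS[CH:9]=[CH2:8]>>CS[C@H:9]1[CH:5]=[N:3][CH2:4][CH2:8]1` sit hydrogens, one methylthio group and two formal charges. The step drawn here, read from left to right, is a 1,3-dipolar cycloaddition of a nitrile ylide to an alkene.

The ylide `[CH:5]#[N+:3][CH2-:4]` is a chain of three heavy atoms. C5 is a terminal carbon with one hydrogen, triply bonded to N3. N3 has no hydrogen and bears the positive formal charge. C4, singly bonded to N3, is a methylene carbon at the other end of the chain and bears the negative formal charge. The molecule carries no substituent beyond these hydrogens.

The alkene `CS[CH:9]=[CH2:8]` has its double bond between C9 and C8. C9 bears one hydrogen and the sulfur of the methylthio group, and the methyl group on that sulfur stands outside the reacting atoms. C8 is a terminal methylene carbon with two hydrogens.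

Each partner has two unlike ends, and the drawn product `CS[C@H:9]1[CH:5]=[N:3][CH2:4][CH2:8]1` gives the pairing. C5-C9 forms between the hydrogen-bearing end of the ylide and the sulfur-bearing carbon of the alkene. C4-C8 forms between the two methylene ends. Two bonds form, no bond is lost, and C9-C8 drops to a single bond.

What is new is a five-membered ring of C9, C5, N3, C4 and C8, drawn with no formal charges. C9 is now a stereocentre bearing the methylthio group and one hydrogen, C5 keeps its hydrogen and carries the ring's one double bond, to nitrogen, and C4 and C8 are neighbouring methylene carbons.

Both barriers count from the separated molecules, at B3LYP-D3(BJ)/def2-SVP, with geometries and harmonic frequencies of that level, as ideal gases at 298.15 K and 1 atm each; in this class two molecules meet at the saddle point. Added here are the changes in zero-point energy and thermal enthalpy and the entropy term, which is minus the temperature times the change in entropy. This reaction's barrier: 7.3 kcal/mol in electronic energy, 19.7 kcal/mol in free energy; the correction is +12.4 kcal/mol. The entropy term alone comes to +11.7 kcal/mol: at the saddle point two molecules move as one unit, and free motion has turned into vibration. 104 reactions of the class are counted: their median correction is +13.2 kcal/mol, and four of five run from +12.6 kcal/mol to +13.8 kcal/mol; here it lies under that range. For a further reaction of the class: its electronic barrier plus 13.2 kcal/mol, margin 0.6 kcal/mol: enough in at least four of five counted reactions. For this reaction the sum is 20.5 kcal/mol, the computed barrier 19.7 kcal/mol: a gap of 0.8 kcal/mol, outside the margin.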